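Which bonds have to be made and broken between the labelled atoms of `O=c1o[cH:9][cH:4][cH:2][c:3]1C(F)(F)F.COB(OC)[C:5]#[CH:7]>>COB(OC)[C:5]1=[CH:7][C@:3]2(C(F)(F)F)C(=O)O[C@H:9]1[CH:4]=[CH:2]2`, and what barrier does the calculation give for this step?

As drawn, from left to right, this step is a Diels-Alder reaction of a 2-pyrone with an alkyne.

C3-C7 and C9-C5 have to be made: these two bonds form, and no bond breaks outright. The four other changes are changes of bond order. C3-C2 drops to a single bond, C4-C9 drops to a single bond, C2-C4 rises to a double bond, and C7-C5 drops to a double bond.

The first molecule, `O=c1o[cH:9][cH:4][cH:2][c:3]1C(F)(F)F`, is a six-membered ring of five carbons and one oxygen, and its diene runs through C3, C2, C4 and C9. C9 bears a hydrogen and is bonded to the ring oxygen. C3 bears the trifluoromethyl group and is bonded to the carbonyl carbon. C2 and C4 each bear a hydrogen. The second molecule, `[CH:7]#[C:5]B(OC)OC`, is a terminal alkyne: C7 bears a hydrogen, and C5 bears a boron atom with two methoxy groups. As drawn, the boron-bearing carbon C5 pairs with C9, and the hydrogen-bearing carbon C7 pairs with C3.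

The product, `COB(OC)[C:5]1=[CH:7][C@@:3]2(C(F)(F)F)[CH:2]=[CH:4][C@@H:9]1OC2=O`, is a bridged bicycle with C3 and C9 at the bridgeheads. Three two-atom bridges link them: C7 and C5, C2 and C4, and the carbonyl carbon with the ring oxygen. C3 now bears four carbons, one of them in the trifluoromethyl group, and C9 now bears C5 beside its hydrogen, the ring oxygen and C4.

Electronic energies in the gas phase, barriers from the separated molecules; both levels on geometries from B3LYP-D3(BJ)/def2-SVP. 19.5 kcal/mol at M06-2X/def2-TZVP, 19.1 kcal/mol at ωB97M-V/def2-TZVP: this step's barrier moves by -0.4 kcal/mol between the two. Over 77 steps of the class, computed alike, that change has a median of -0.6 kcal/mol; its middle eight tenths run from -0.9 kcal/mol to +0.1 kcal/mol: this step lies inside that span. The barrier at M06-2X/def2-TZVP with the class's median added came within 0.7 kcal/mol of the barrier at ωB97M-V/def2-TZVP in eight of ten or more of these steps: allow for as much on a next step of the class. On this step itself 19.5 kcal/mol with the median added gives 18.9 kcal/mol, 0.2 kcal/mol from the 19.1 kcal/mol at ωB97M-V/def2-TZVP: within that allowance; with nothing added the two barriers lie 0.4 kcal/mol apart; this step is one of the 77 steps counted.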